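Notes to self on a pair of azide additions. Start with what is drawn. The 4-chlorophenyl member is `Clc1ccc([N:5]=[N+:3]=[N-:4])cc1.CO[C:7](C)=[CH2:1]>>CO[C@:7]1(C)[N:5](c2ccc(Cl)cc2)[N:3]=[N:4][CH2:1]1`, and the 3-cyanophenyl member is `N#Cc1cccc([N:5]=[N+:3]=[N-:4])c1.CO[C:7](C)=[CH2:1]>>CO[C@@:7]1(C)[N:5](c2cccc(C#N)c2)[N:3]=[N:4][CH2:1]1`. Both azides meet the same alkene, `[CH2:1]=[C:7](C)OC`, whose C7 carries a methoxy group and a methyl group, while C1 is a bare methylene end. In each azide the aryl ring sits on N5, then comes N3 in the middle, then the terminal N4. Two bonds form, N5-C7 and N4-C1, and a ring of five atoms closes.

The one change is on the aryl ring. N5 is one end of a new bond, so the ring stands directly on a reacting atom, and the varied group sits further off on that ring: chlorine para to N5 in one member, cyano meta to N5 in the other.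

From the structures alone, the forecaster reasoned that the filled orbital of the alkene should pair with the empty orbital of the azide. The forecaster argued that the rate should then depend on how low that empty orbital lies, and that electron-withdrawing groups on the ring should bring the barrier down. It thought the meta cyano group would act mainly by induction as a strong acceptor. The para chlorine was thought to be a weaker acceptor whose weak donation would offset part of its inductive pull. The forecaster concluded that the 3-cyanophenyl azide should have the lower barrier of the pair. It guessed a size for the gap as well.

Energies are given in electronic energy at ωB97M-V/def2-TZVP//B3LYP-D3(BJ)/def2-SVP in the gas phase and a barrier is counted from the separated molecules, unless something else is named. The blind forecast that the 3-cyanophenyl member would have the lower barrier holds: the barrier in electronic energy above the separated molecules at ωB97M-V/def2-TZVP//B3LYP-D3(BJ)/def2-SVP in the gas phase for the 3-cyanophenyl member, 18.3 kcal/mol, is lower than that for the 4-chlorophenyl member, 19.5 kcal/mol. On the gap between the two members, the blind forecast of 1.5 kcal/mol for the gap by which the 3-cyanophenyl member would lie below the other, both barriers taken in electronic energy above the separated molecules at ωB97M-V/def2-TZVP//B3LYP-D3(BJ)/def2-SVP in the gas phase, came out 0.3 kcal/mol too large, which counts as a hit. Going from the 4-chlorophenyl member to the 3-cyanophenyl member, the barrier in electronic energy above the separated molecules at ωB97M-V/def2-TZVP//B3LYP-D3(BJ)/def2-SVP in the gas phase of the 3-cyanophenyl member lies 1.2 kcal/mol below that of the 4-chlorophenyl member.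

Now the two transition states, one bond at a time. The varied group hangs on the ring at N5. The bond to look at now is N5-C7. The saddle points have N5-C7 at 2.31 Å at the transition state of the 4-chlorophenyl member and N5-C7 at 2.34 Å at the transition state of the 3-cyanophenyl member.

Next up is N4-C1, the new bond at the methylene end, and with it the question of how far each bond has come. The bond orders are of Wiberg's kind, in the IAO basis, at B3LYP-D3(BJ)/def2-SVP. The two members are about the same in the N4-C1 distance, the share of its change in bond order that N5-C7 has made and the share of its change in bond order that N4-C1 has made, all at the transition state. Inside each member the two new bonds can be set side by side: N4-C1 is further along than N5-C7 at the transition state of the 4-chlorophenyl member, and at the transition state of the 3-cyanophenyl member, N5-C7 is less advanced than N4-C1. The transition state is early in both members.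

Where does the step end? The reaction energy in electronic energy between the separate, relaxed molecules of the two sides at ωB97M-V/def2-TZVP//B3LYP-D3(BJ)/def2-SVP in the gas phase for the 4-chlorophenyl member, -30.4 kcal/mol, and that for the 3-cyanophenyl member, -31.1 kcal/mol, are about the same.

Finally, a second pair of barriers to set beside the first: the barrier in electronic energy above the separated molecules at B3LYP-D3(BJ)/def2-SVP in the gas phase for the 4-chlorophenyl member, 12.0 kcal/mol, is higher than that for the 3-cyanophenyl member, 10.8 kcal/mol.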